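`C[C:3]1([NH2:2])C([CH:5]=[O:1])[CH2:4]1`

A cyclopropane carries an amino group and a methyl group on one ring carbon, C3, and a formyl group on the neighbouring ring carbon: `C[C:3]1([NH2:2])C([CH:5]=[O:1])[CH2:4]1>>[H]/[N:2]=[C:3](\C)C1[CH:5]([OH:1])[CH2:4]1`. The class of this step gathers steps that start from one molecule, drawn from a public data set and recomputed at one level, in each of which, as here, a carbon-carbon bond forms, a hydrogen-oxygen bond forms, a carbon-carbon bond breaks, a hydrogen-nitrogen bond breaks, a carbon-nitrogen single bond becomes a double bond and a carbon-oxygen double bond becomes a single bond. In the steps of one class the same bonds change and the same ones share an atom; the members have at most 10 non-hydrogen atoms. C4 is the ring methylene, bonded to C3 and to the ring carbon that holds the formyl group. C5 is the formyl carbon, with one hydrogen and a double bond to O1. N2 carries two hydrogens, and H2 is one of them. C3 and C5 are both bonded to the same unlabelled ring carbon. Two bonds break: C3-C4 in the ring and N2-H2 on the amino group. Two bonds form: C4-C5, between the methylene carbon and the formyl carbon, and O1-H2. C3-N2 rises to a double bond, and C5-O1 drops to a single bond. At the saddle point the reacting atoms N2, C3, C4, C5, O1 and H2 form a ring of six atoms. The product has a new cyclopropane, made of C4, C5 and the unlabelled carbon, and C5 now bears a hydroxyl group and one hydrogen. C3 stands outside the new ring as an imine carbon with its methyl group, and N2 bears one hydrogen. The two barriers are taken from the minimum at the reactant end of the path; one level serves throughout, B3LYP-D3(BJ)/def2-SVP, for geometries and harmonic frequencies too; free energies are for an ideal gas at 1 atm, 298.15 K; in this class one molecule passes through the saddle point. Zero-point energy, thermal enthalpy and entropy all change on the way up; the first two changes, and minus the temperature times the third, make the electronic barrier a free energy of activation. For this step the calculation gives 40.7 kcal/mol in electronic energy and 37.5 kcal/mol in free energy: its correction is -3.2 kcal/mol. Among 53 steps of this class the correction runs from -3.8 kcal/mol to -1.2 kcal/mol in four cases of five, with -2.5 kcal/mol as its median; the step told here lies inside that range. With 2.5 kcal/mol taken off, the electronic barrier met the barrier in free energy within 1.3 kcal/mol in at least four of five counted steps; the same serves for a further step of the class. For this step the median correction gives 38.2 kcal/mol, the computed barrier 37.5 kcal/mol: a gap of 0.7 kcal/mol, inside the margin.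

How often such an estimate holds was counted on some computed cases of the class; for further cases it may hold less often.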